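When somebody quotes "the barrier" for this ring closure, which number do they mean?

Start with the bonds to be made and broken in `C/[N:3]=[C:6](\C1CC1)[N-:2][N+:5]#[C:7]c1cc(F)cc(F)c1>>C[n:3]1[c:6](C2CC2)[n:2][n:5][c:7]1-c1cc(F)cc(F)c1`. C7-N3 forms, and that closes a ring through N3, C6, N2, N5 and C7. No atom leaves and no bond is lost altogether. The neighbouring bonds are redrawn, though. C7-N5 is drawn triple on the left and stands as a ring bond on the right. C6-N3 is drawn double on the left, N2-C6 single, and both are ring bonds on the right. On the left, N2 carries the negative formal charge and N5 the positive one. N3 bears a methyl group, C6 a cyclopropyl ring and C7 a difluorophenyl ring, and these groups stay where they are.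

As drawn, from left to right, this step is a ring closure of an N-imidoyl nitrile imine to a 4H-1,2,4-triazole.

So there is one saddle point between two minima, and your question divides into several smaller ones. How high is that saddle point above the reactant? What becomes of the number when the same geometries are passed to other methods? What becomes of it when the molecule is placed in a solvent continuum? And where does the path end?

For any height we first need a convention: the level is ωB97M-V/def2-TZVP//B3LYP-D3(BJ)/def2-SVP in the gas phase, the energies are given in electronic energy and a barrier is counted from the reactant at its lowest located minimum, unless something else is named. The ring closure then has a barrier of 3.5 kcal/mol in electronic energy above the reactant at its lowest located minimum at ωB97M-V/def2-TZVP//B3LYP-D3(BJ)/def2-SVP in the gas phase.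

Now keep the structures as they are and change the method alone. With the saddle point and the minima on both sides kept as optimised at B3LYP-D3(BJ)/def2-SVP, the barrier in electronic energy above the reactant at its lowest located minimum in the gas phase comes to 4.1 kcal/mol at B3LYP-D3(BJ)/def2-SVP, 5.1 kcal/mol at M06-2X/6-311+G(d,p), 4.4 kcal/mol at ωB97X-D/def2-TZVP and 3.5 kcal/mol at ωB97M-V/def2-TZVP.

Each of these can also be compared with the method that produced the geometries. In electronic energy in the gas phase, the change from B3LYP-D3(BJ)/def2-SVP to M06-2X/6-311+G(d,p)//B3LYP-D3(BJ)/def2-SVP moves the barrier, counted from the reactant at its lowest located minimum, by 1.0 kcal/mol: the two values count as about the same. And for the next method, in electronic energy in the gas phase, the change from B3LYP-D3(BJ)/def2-SVP to ωB97X-D/def2-TZVP//B3LYP-D3(BJ)/def2-SVP moves the barrier, counted from the reactant at its lowest located minimum, by 0.3 kcal/mol: the two values count as about the same.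

Last come the surroundings of the molecule: two solvents, each treated with two continuum models. For the first solvent, at B3LYP-D3(BJ)/def2-SVP, in electronic energy, a conductor-like polarizable continuum model of acetonitrile in place of the gas phase moves the barrier, counted from the reactant at its lowest located minimum, by 0.6 kcal/mol: the two values count as about the same. With its second model, at B3LYP-D3(BJ)/def2-SVP, in electronic energy, the SMD (solvation model based on density) continuum model of acetonitrile in place of the gas phase moves the barrier, counted from the reactant at its lowest located minimum, by 0.9 kcal/mol: the two values count as about the same. Turning to the other solvent, at B3LYP-D3(BJ)/def2-SVP, in electronic energy, a conductor-like polarizable continuum model of toluene in place of the gas phase moves the barrier, counted from the reactant at its lowest located minimum, by 0.3 kcal/mol: the two values count as about the same. With its second model, at B3LYP-D3(BJ)/def2-SVP, in electronic energy, the SMD (solvation model based on density) continuum model of toluene in place of the gas phase moves the barrier, counted from the reactant at its lowest located minimum, by 0.7 kcal/mol: the two values count as about the same.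

That leaves the end of the path, where the ring stands closed.

The step has a -55.7 kcal/mol reaction energy in electronic energy between the minima at the two ends of the path at B3LYP-D3(BJ)/def2-SVP in the gas phase.

The step shows a -64.2 kcal/mol reaction energy in electronic energy between the minima at the two ends of the path at ωB97M-V/def2-TZVP//B3LYP-D3(BJ)/def2-SVP in the gas phase.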